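`C/[N+:4]([CH2-:9])=[CH:6]\C#N.CN(C)C(=O)[CH:3]=[CH2:5]`

Take the atoms C6, C3, C9 and C5 in `C/[N+:4]([CH2-:9])=[CH:6]\C#N.CN(C)C(=O)[CH:3]=[CH2:5]>>CN(C)C(=O)[C@@H:3]1[C@H:6](C#N)[N:4](C)[CH2:9][CH2:5]1`: which bonds do you have to make between them, and which do you have to break? The step drawn here, read from left to right, is a 1,3-dipolar cycloaddition of an azomethine ylide to an alkene. Start with the left side. What is the ylide made of? It is a chain of three atoms: C9, N4 and C6. C9 is a methylene end with the formal negative charge. N4 holds the formal positive charge, a methyl group and a double bond to C6. C6 carries one hydrogen and a cyano group. And the alkene? C3 and C5 share the double bond; C3 carries one hydrogen and a dimethylamide group, and C5 is a methylene end. Now you can answer the opening question. You make two bonds, C6-C3 and C9-C5. C3-C5 drops to a single bond, and no bond breaks outright. What do you find on the right side? You find one molecule, with a five-membered ring of C3, C6, N4, C9 and C5. N4 is now a neutral ring nitrogen with three single bonds, one of them to its methyl group. C3 and C6 are neighbouring ring carbons, and both are stereocentres as drawn.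

The two levels differ in how the energy is computed, not in the structures: the geometries are those of B3LYP-D3(BJ)/def2-SVP; a reaction energy is the difference between the separate, relaxed molecules of the two sides; the energies are electronic, in the gas phase. For this step the calculation gives a reaction energy of -56.5 kcal/mol at B3LYP-D3(BJ)/def2-SVP and of -63.3 kcal/mol at ωB97M-V/def2-TZVP: the reaction energy shifts by -6.8 kcal/mol. In this class, with 449 steps counted, the median shift is -6.9 kcal/mol, with eight of ten between -8.5 kcal/mol and -5.0 kcal/mol; this step, one of those counted, lies inside that span. Given a further step of the class, take 6.9 kcal/mol off the value at B3LYP-D3(BJ)/def2-SVP, and the result estimates that step's reaction energy at ωB97M-V/def2-TZVP, allowing 1.9 kcal/mol, that span's farthest reach from its median; it is the shift's spread that the margin measures: how near either level comes to the true value is another matter. Worked on this step, -56.5 kcal/mol less 6.9 kcal/mol makes -63.4 kcal/mol; the calculation at ωB97M-V/def2-TZVP has -63.3 kcal/mol; the difference, 0.1 kcal/mol, is inside the margin.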